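Which bonds have to break in `C[C:5]1=[CH:1][C@H:9]2[O:2][C:6](=O)[C@:11]1(C(F)(F)F)[CH:7]=[CH:8]2>>O=[C:6]=[O:2].C[c:5]1[c:11](C(F)(F)F)[cH:7][cH:8][cH:9][cH:1]1`? Two of them: C11-C6 and C9-O2. The step drawn here, read from left to right, is a retro-Diels-Alder loss of carbon dioxide from the bicyclic adduct of a 2-pyrone and an alkyne.

Start on the left, where you have one molecule. Its carbocycle has six members, C5, C1, C9, C8, C7 and C11, with double bonds at C5-C1 and C7-C8. What spans that ring? A bridge of two atoms runs from C9 to C11: C9 carries O2, O2 is joined to C6, and C6, which also bears a carbonyl oxygen, is joined to C11. Now look at the substituents. C9 has one hydrogen beside O2, while C11 carries the trifluoromethyl group beside C6 and has no hydrogen. Its ring neighbour C5 carries the methyl group, and C1 has one hydrogen.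

Is any bond new between two atoms on the right? No: no pair of atoms is joined there that was apart on the left. You now have two molecules. What is the small one? It is carbon dioxide, made of C6, O2 and the carbonyl oxygen, and O2-C6 rises to a double bond. The large one is a benzene ring, built from the six ring carbons you began with.

The comparison is of electronic energies in the gas phase; reaction energies are differences between the separate, relaxed molecules of the two sides; only the level of the energy changes: the geometries are those of B3LYP-D3(BJ)/def2-SVP. From B3LYP/def2-SVP to B3LYP-D3(BJ)/def2-SVP this step's reaction energy goes from -55.2 kcal/mol to -48.8 kcal/mol, a shift of +6.4 kcal/mol. Within the class, over 367 counted steps, the median shift is +5.7 kcal/mol, with eight of ten between +5.4 kcal/mol and +6.4 kcal/mol; this step is among those counted and lies at the upper end of that span. Given a further step of the class, the class's rule gives its reaction energy at B3LYP-D3(BJ)/def2-SVP as the one at B3LYP/def2-SVP plus 5.7 kcal/mol, usually to within 0.7 kcal/mol, that span's farthest reach from its median; what the margin covers is the shift's spread among the counted steps, not the error of either level. Applied to this step, the rule turns -55.2 kcal/mol into -49.5 kcal/mol (plus 5.7 kcal/mol); at B3LYP-D3(BJ)/def2-SVP the calculation gives -48.8 kcal/mol, 0.7 kcal/mol away, inside the margin.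

How often such an estimate holds was counted on some computed cases of the class; for further cases it may hold less often.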